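We start at the whiteboard with two drawings: `[H]/[N:3]=[C:14]1\C[C:8](C)=[C:6]1N.[H][H]>>C[CH:8]1C[C:14]([NH2:3])=[C:6]1N`, which we call the first reaction, and `C[CH:1]=[CH2:12].N[NH:4][CH:13]=O>>C[C@H:1]([CH:13]=O)[CH2:12][NH:4]N`, which we call the second reaction.

Let us take the first reaction slowly and walk round its ring. The organic partner is a four-membered carbon ring. We meet C14, which carries the imine nitrogen N3 with its hydrogen; then a methylene carbon; then C8, which carries a methyl group; then C6, which carries an amino group and closes the ring back to C14. C8 and C6 share the ring double bond, and N3 is doubly bonded to C14. Read from the nitrogen, the atoms N3, C14, C6 and C8 make a chain of double, single and double bonds. No atom in the drawing carries a formal charge. Next to the ring stands molecular hydrogen, the pair Ha and Hb joined by a single bond.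

Which bonds must change? Ha-Hb breaks. C8-Ha forms at one end of the chain, and N3-Hb forms at the other end. Inside the chain, C14-N3 drops to a single bond, C6-C14 rises to a double bond, and C8-C6 drops to a single bond. At the transition state the reacting atoms form a ring of six atoms, running through C8, Ha, Hb, N3, C14 and C6.

Now we read the right-hand side of the drawing. C8 is a saturated carbon that carries Ha and the methyl group. N3 carries Hb beside its original hydrogen: it is now an amino group on C14. The four-membered ring is still there, with its methylene carbon untouched, and its double bond now lies between C6 and C14, each of them bearing an amino group. Hydrogen has gone across the two ends of the chain, and the ring double bond has moved along the ring. All barriers here stand at ωB97M-V/def2-TZVP on geometries from B3LYP-D3(BJ)/def2-SVP in the gas phase; each barrier is counted from the separated molecules. A frequency calculation at B3LYP-D3(BJ)/def2-SVP gives the zero-point and thermal terms; the temperature is 298.15 K. The barrier of the first reaction, kind by kind, in kcal/mol: 55.0 (electronic energy), 57.5 (with zero-point energy), 55.2 (enthalpy), 65.1 (free energy, harmonic, 1 atm), 63.2 (free energy, low modes after Grimme, 1 M).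

The second reaction takes up propene, whose double bond joins C1, which carries the methyl group, to C12, the methylene end. Its partner is formyl hydrazine: N4 carries an amino group on one side and the formyl carbon C13 on the other, with C13 doubly bonded to oxygen and holding one hydrogen. Here N4-C13 breaks. C1-C13 forms, C12-N4 forms, and C1-C12 drops to a single bond. The two alkene carbons have slipped into the link between N4 and C13. At the transition state the reacting atoms form a ring of four atoms: C1, C13, N4 and C12.

The right-hand side of this drawing is an open chain. C1 carries the methyl group, the formyl group, a hydrogen and C12, and the drawing marks it as a stereocentre. C12 is bonded to N4, and N4 still carries its amino group. The formyl group that sat on nitrogen now sits on carbon: the product is an aldehyde. The nitrogen-nitrogen bond and the carbon-oxygen double bond come through unchanged, and every hydrogen remains on the atom that bore it. The second reaction's barrier in kcal/mol: electronic energy 54.7; with zero-point energy 56.1; enthalpy 54.9; free energy (harmonic, 1 atm) 68.7; free energy (low modes after Grimme, 1 M) 66.9. From 1 atm to 1 M both free-energy barriers fall by 1.9 kcal/mol at 298.15 K (RT ln 24.46): in each reaction two molecules become one saddle point. Apart from the standard state, the last step moves the first reaction's barrier by about -0.1 and the second's by about +0.1 kcal/mol: the low modes' treatment after Grimme.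

Both drawings can now be read against each other. In each, two bonds form and one breaks, a nitrogen takes up a new bond, and a methyl group and an amino group ride along. The new bonds are of different sorts: carbon to hydrogen and nitrogen to hydrogen in the first reaction, carbon to carbon and carbon to nitrogen in the second. A ring is drawn on both sides of the first reaction, and open chains on both sides of the second. The reacting atoms count six in the first reaction's ring and four in the second's. Where the bonds to hydrogen sit is the line we draw between the two drawings: in the first reaction a hydrogen is among the atoms whose bonds form or break, in the second reaction none is; both start from two molecules and end as one; the two are paired because their electronic barriers lie within 5.0 kcal/mol, their heavy atoms within three, they share no molecule and are not of one class. The two barriers, within 1.0 kcal/mol of each other in electronic energy, lie 3.7 kcal/mol apart in free energy (low modes after Grimme, 1 M), the second reaction's the higher. Zero-point energy gives +1.1, the step to enthalpy -1.1, the step to free energy -3.9 and the last step -0.1 kcal/mol to the first reaction's barrier less the second's: in sum -4.0 kcal/mol, from +0.3 kcal/mol in electronic energy to -3.7 kcal/mol in free energy (low modes after Grimme, 1 M); a plus raises the first reaction's barrier against the second's. The largest of the four parts is that of the step to free energy; among pairs of this kind (a hydrogen at the changing bonds in one reaction alone; both from two molecules to one) chosen as this one is, computed alike, in which one step leads at all, it is that step in 42 of every 100; what the step to free energy gives, zero-point energy takes back in part. Going from enthalpy to free energy (harmonic, 1 atm) moves the second reaction's barrier by +13.8 and the first reaction's by +9.9 kcal/mol: the second reaction's step is the higher by 3.9 kcal/mol. The first reaction: translation +8.3, rotation +1.0, vibrations +0.6 kcal/mol: together the step of +9.9 kcal/mol from enthalpy to free energy (harmonic, 1 atm). Of the second reaction's step of +13.8 kcal/mol from enthalpy to free energy (harmonic, 1 atm), translation gives +10.6, rotation +5.5, the vibrations -2.3 kcal/mol. The gap between the two steps comes from the motion of whole molecules (translation and rotation), 6.8 kcal/mol; 2.9 kcal/mol of it is taken back by the vibrations; in 82 of 100 pairs of this kind in which this step leads the larger of the two differences comes from the motion of whole molecules. In 67 of 100 pairs of this kind the zero-point step is the lower where a hydrogen is among the atoms whose bonds form or break; in this pair it is the other way round; here every pair of the kind is counted, whichever step leads, and only the two zero-point steps are compared.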